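Note to self, reading the structures first: `CS(=O)(=O)[C:1]([CH:5]=[CH2:8])=[CH2:6].CCC[CH:7]=[O:3]>>CCC[C@H:7]1[CH2:8][CH:5]=[C:1](S(C)(=O)=O)[CH2:6][O:3]1`. In the first partner, C1 carries the methylsulfonyl group and is bonded to both C5 and C6. C6 is a methylene end, double-bonded to C1. C8 is the other methylene end, double-bonded to C5, which carries one hydrogen. In the second partner, C7 carries the propyl chain and one hydrogen, and it is double-bonded to O3. As drawn, C8-C7 and C6-O3 form. C7-O3, C8-C5 and C1-C6 each drop to a single bond, and C5-C1 rises to a double bond. The methylsulfonyl group stays on C1, and the drawn product has a six-membered ring holding one oxygen.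

The step drawn here, read from left to right, is a hetero-Diels-Alder reaction of a diene with a heterodienophile.

The forecaster reasoned that the methylsulfonyl group would drain electron density from the diene. It thought the aldehyde was electron-poor as well. It concluded that such a mismatched pair would react with difficulty. For the energy of the whole step, the forecaster thought that turning a carbon-oxygen pi bond into a carbon-oxygen sigma bond would return less than the all-carbon case. It expected a further cost from losing the conjugation between the sulfonyl-bearing alkene and the vinyl group. It concluded that these costs would temper the energy released.

Now the calculation. The level is ωB97M-V/def2-TZVP//B3LYP-D3(BJ)/def2-SVP in the gas phase, the energies are given in electronic energy and a barrier is counted from the separated molecules, unless something else is named. The bare saddle point comes with a barrier that comes to 23.0 kcal/mol in electronic energy above the separated molecules at ωB97M-V/def2-TZVP//B3LYP-D3(BJ)/def2-SVP in the gas phase. The blind forecast of 28.0 kcal/mol for the barrier in electronic energy above the separated molecules at ωB97M-V/def2-TZVP//B3LYP-D3(BJ)/def2-SVP in the gas phase came out 5.0 kcal/mol too high.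

Now I go through the kinds of energy, one at a time. Zero-point energy comes in with a barrier that comes to 25.2 kcal/mol in electronic energy with zero-point energy above the separated molecules at ωB97M-V/def2-TZVP//B3LYP-D3(BJ)/def2-SVP in the gas phase. Enthalpy is the next rung, with a barrier that comes to 24.4 kcal/mol in enthalpy above the separated molecules at ωB97M-V/def2-TZVP//B3LYP-D3(BJ)/def2-SVP in the gas phase.

The rung after that is the activation quantity that enters the rate constant: the difference between the saddle point and the starting molecules in their standard state.

Here the calculation reports a barrier that comes to 38.3 kcal/mol in free energy (harmonic, 1 atm) above the separated molecules at ωB97M-V/def2-TZVP//B3LYP-D3(BJ)/def2-SVP in the gas phase. The treatment of the low modes comes next, with a barrier that comes to 39.2 kcal/mol in free energy (low modes after Grimme, 1 atm) above the separated molecules at ωB97M-V/def2-TZVP//B3LYP-D3(BJ)/def2-SVP in the gas phase. The standard state is the last thing to vary on this list, and the harmonic treatment has a barrier that comes to 36.4 kcal/mol in free energy (harmonic, 1 M) above the separated molecules at ωB97M-V/def2-TZVP//B3LYP-D3(BJ)/def2-SVP in the gas phase. The Grimme treatment pairs with it as a barrier that comes to 37.3 kcal/mol in free energy (low modes after Grimme, 1 M) above the separated molecules at ωB97M-V/def2-TZVP//B3LYP-D3(BJ)/def2-SVP in the gas phase.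

Now for where the step leads. The path ends with a -25.7 kcal/mol reaction energy in electronic energy between the minima at the two ends of the path at ωB97M-V/def2-TZVP//B3LYP-D3(BJ)/def2-SVP in the gas phase. The same two minima show a -23.6 kcal/mol reaction energy in electronic energy between the minima at the two ends of the path at B3LYP-D3(BJ)/def2-SVP in the gas phase. The relaxed molecules give a -30.3 kcal/mol reaction energy in electronic energy between the separate, relaxed molecules of the two sides at ωB97M-V/def2-TZVP//B3LYP-D3(BJ)/def2-SVP in the gas phase. The blind forecast of -19.0 kcal/mol for the reaction energy in electronic energy between the separate, relaxed molecules of the two sides at ωB97M-V/def2-TZVP//B3LYP-D3(BJ)/def2-SVP in the gas phase came out 11.3 kcal/mol too high.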